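As drawn, a para-methoxyphenyl group and a methyl group are the substituents that sit on the reacting atoms of `COc1ccc([C:4]#[N+:7][CH2-:3])cc1.C[CH:2]=[CH2:8]>>COc1ccc([C:4]2=[N:7][CH2:3][CH2:8][C@@H:2]2C)cc1`. The step drawn here, read from left to right, is a 1,3-dipolar cycloaddition of a nitrile ylide to an alkene. The nitrile ylide `COc1ccc([C:4]#[N+:7][CH2-:3])cc1` has a chain of three heavy atoms, C4, N7 and C3. C4 bears the aryl ring, carries no hydrogen and is joined by a triple bond to N7, which has a formal positive charge. C3 is a methylene carbon bonded to N7, and it has a formal negative charge. The aryl ring holds a methoxy group para to C4 and has no other substituent. The ylide is neutral overall. The alkene is propene, `C[CH:2]=[CH2:8]`: C2 bears the methyl group and one hydrogen, C8 is a terminal methylene carbon, and a double bond joins the two. Two bonds form in this step. C4-C2 forms between the aryl-bearing carbon of the ylide and the methyl-bearing carbon of the alkene. C3-C8 forms between the two methylene carbons. C2-C8 drops to a single bond. The product `COc1ccc([C:4]2=[N:7][CH2:3][CH2:8][C@@H:2]2C)cc1` holds a new five-membered ring made up of C4, N7, C3, C8 and C2. In this ring, C4 keeps the aryl ring and belongs to a carbon-nitrogen double bond, and N7 and C3 have lost their formal charges. C3 and C8 are ring methylene carbons, and C2 is a stereocentre bearing the methyl group and one hydrogen. Barriers from the separated molecules, in electronic energy, in the gas phase, on geometries optimised at B3LYP-D3(BJ)/def2-SVP. This step's barrier is 4.3 kcal/mol at B3LYP-D3(BJ)/def2-SVP and 7.2 kcal/mol at ωB97M-V/def2-TZVP: it moves by +2.9 kcal/mol. The class's own record, 102 steps computed alike: a median move of +2.7 kcal/mol, eight of ten from +2.2 kcal/mol to +3.2 kcal/mol: this step lies inside that span. A next step of this class computed alike: its barrier at B3LYP-D3(BJ)/def2-SVP plus the class's median, give or take 0.5 kcal/mol, is what to expect at ωB97M-V/def2-TZVP: it held in eight of ten or more of these steps. This step's own sum, 7.0 kcal/mol, misses its barrier at ωB97M-V/def2-TZVP by 0.2 kcal/mol: within the allowance.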